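`C[S:5]Cc1cc(F)cc(F)c1.N#C[CH2:3][Br:1]`

Sulfur S5 sits between a methyl group and a methylene group, and that methylene joins it to a benzene ring with two fluorine atoms, both meta to the methylene. The other partner has C3, a methylene carbon that bears a cyano group and the bromine Br1. The reaction as drawn is `C[S:5]Cc1cc(F)cc(F)c1.N#C[CH2:3][Br:1]>>C[S@@+:5](Cc1cc(F)cc(F)c1)[CH2:3]C#N.[Br-:1]`. The step drawn here, read from left to right, is a bimolecular alkylation of a sulfide by an alkyl halide to a sulfonium salt. One bond forms, S5-C3, and one bond breaks, C3-Br1. On the right S5 carries three carbon groups and a formal positive charge, and Br1 stands alone as bromide.

From these structures the forecaster pictured the sulfur lone pair attacking C3 from the back side. It reasoned that the two bond changes would belong to one event, with a single transition state and a single stage. The cyano group on C3 and the good leaving group were expected to lower the barrier. The polar medium was expected to lower it further. The forecaster argued that the two fluorines would nudge it up a little. A single value for the barrier was guessed from this balance. The forecaster expected the transition state to be central, and it expected the two bonds to change together.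

Now the path itself. Barriers are counted from the complex of the two partners; unless something else is named they are given in electronic energy, in a conductor-like polarizable continuum model of acetonitrile, at B3LYP-D3(BJ)/ma-def2-SVP (with p functions on hydrogen); the geometries were optimised in that medium too. By bond order is meant the Wiberg bond order in the IAO basis, by charge the IAO charge. Take the bonds at C3: 3% into the stretch of the path in which the bonds change, the electronic energy at B3LYP-D3(BJ)/ma-def2-SVP (with p functions on hydrogen) in a conductor-like polarizable continuum model of acetonitrile stands at 3.6 kcal/mol above the complex of the two partners; S5-C3 is 2.91 Å long (bond order 0.06), C3-Br1 is 2.07 Å long (0.88).

How many stages does the path have? The blind forecast that the path would run in one stage holds: the path has a single stage. Where does the transition state lie? The transition state lies at 50% of the stretch of the path in which the bonds change. How high is the climb to that point? The climb comes out as a barrier of 22.5 kcal/mol in electronic energy above the complex of the two partners at ωB97M-V/def2-TZVP//B3LYP-D3(BJ)/ma-def2-SVP (with p functions on hydrogen) in a conductor-like polarizable continuum model of acetonitrile. Along the path itself the figure is a barrier of 14.2 kcal/mol in electronic energy above the complex of the two partners at B3LYP-D3(BJ)/ma-def2-SVP (with p functions on hydrogen) in a conductor-like polarizable continuum model of acetonitrile. The blind forecast of 18.0 kcal/mol for the barrier in electronic energy above the complex of the two partners at B3LYP-D3(BJ)/ma-def2-SVP (with p functions on hydrogen) in a conductor-like polarizable continuum model of acetonitrile came out 3.8 kcal/mol too high.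

As to its place on the path, the blind forecast that the transition state would be central holds: judged by how far the bond changes have come at the transition state, 49% on average (under 40% early, over 60% late), the transition state is central; the per cent of the stretch says where it lies on the way, which is another measure. On the sequence of S5-C3 and C3-Br1: the blind forecast that the two bonds would change together along the path is left without a verdict here.

Turning to S5-C3 and C3-Br1 once more, 97% into the stretch of the path in which the bonds change, the electronic energy at B3LYP-D3(BJ)/ma-def2-SVP (with p functions on hydrogen) in a conductor-like polarizable continuum model of acetonitrile stands at 1.4 kcal/mol above the complex of the two partners; S5-C3 is 1.95 Å long (bond order 0.86), C3-Br1 is 2.97 Å long (0.06). At 97% of that stretch the path is not yet at its end: the energy there lies 7.6 kcal/mol above the minimum at the product end of the path. The calculation gives a reaction energy of -6.2 kcal/mol in electronic energy between the minima at the two ends of the path at B3LYP-D3(BJ)/ma-def2-SVP (with p functions on hydrogen) in a conductor-like polarizable continuum model of acetonitrile.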